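`CC(C)C[C:2]#[N+:1][CH-:9]/[CH:8]=[N:3]/C`

The bond to make is C2-N3, while C2-N1, C8-N3 and C9-C8 have to change from what they are in this drawing: `CC(C)C[C:2]#[N+:1][CH-:9]/[CH:8]=[N:3]/C>>CC(C)C[c:2]1[n:3](C)[cH:8][cH:9][n:1]1`. The step drawn here, read from left to right, is a ring closure of a C-imidoyl nitrile ylide to an imidazole. The starting molecule is an open chain. C2 carries an isobutyl group and is triply bonded to N1, which bears a formal plus charge. N1 is joined to C9, a carbon with one hydrogen and a formal minus charge. C9 is joined to C8, which has one hydrogen and is doubly bonded to N3, and N3 carries a methyl group. On the way to the product, C2-N1 goes from triple to double, C8-N3 drops to a single bond, and C9-C8 rises to a double bond. The new C2-N3 bond closes a five-membered ring with no formal charges left. In that ring C2 stands between the two nitrogens and keeps its isobutyl group, N3 has gained C2 as a neighbour beside its methyl group and C8, and N1 carries no substituent. Both barriers are electronic energies in the gas phase, counted from the reactant at its lowest located minimum, on geometries from B3LYP-D3(BJ)/def2-SVP. At B3LYP/def2-SVP this step's barrier is 4.1 kcal/mol, at B3LYP-D3(BJ)/def2-SVP 3.8 kcal/mol: a move by -0.3 kcal/mol. Among the 77 steps of its class computed alike the median move is -1.0 kcal/mol; between -1.4 kcal/mol and -0.4 kcal/mol lie eight of ten: this step lies over the upper end of that span. The rule to carry over to a next step of this class computed alike: barrier at B3LYP/def2-SVP plus the class's median gives the barrier at B3LYP-D3(BJ)/def2-SVP, within 0.6 kcal/mol for eight of ten or more of the steps counted. By themselves this step's two barriers differ by 0.3 kcal/mol; the sum with the median is 3.1 kcal/mol, 0.7 kcal/mol the distance left: outside the allowance; here the barrier at B3LYP/def2-SVP taken as it is lies nearer than the sum. This step is one of the 77 steps counted.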